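I begin with the rings and how they are joined. Here is the molecule: `[c:8]1([F:6])cc(c[cH:9][c:3]1-[n:4]1[c:7](c(-c2c(ccc3[nH]ncc23)C)c([n:2]1)C(C)C)[CH3:5])NC(=O)C=C`. I find a benzene ring with a fluorine at C8, and opposite C3 it carries an acrylamide group through its nitrogen. C3 is bonded to N4 of a five-membered pyrazole ring. Going round that ring from N4, I pass N2, then a carbon with an isopropyl group, then a carbon holding an indazole, and finally C7, which is bonded back to N4. The indazole is a six-membered ring fused to a five-membered ring, and it has its own methyl group beside its joint to the pyrazole. That joint stays still in my story. The single bond N4-C3 is the part that turns.

What happens here is a rotation about the bond that joins two aromatic rings, by way of the flat form. I now want numbers for this turn, and I need to say where they come from. The energies and geometries were obtained with a neural network potential, OrbMol v2. First I look at the atoms on either side of the moving bond. Around N4-C3, N2 is bare, C7 bears a methyl group, C9 bears a hydrogen and C8 bears a fluorine. The isopropyl group and the indazole sit out on the far side of the pyrazole ring, away from the passing edges.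

The drawing leaves me several questions. How far from the plane do the two rings stand at each point? Which atoms meet on the way through? How tight do those meetings get? Does the bond itself stretch, and does the angle at N4 open? What does the passage cost, and where does it end?

I take the shape first. The twist about N4-C3 is about 80° in the starting form, 0° at the top of the barrier and about 75° in the final form. At the top of the barrier the torsion angle C7-N4-C3-C8 comes to 180°. Going through the plane brings C7 past C9 and N2 past C8. Where C7 passes C9, H5···H9 closes to 2.05 Å at the top of the barrier. On the edge where N2 faces C8, the closest contact at the top of the barrier is N2···F6 at 2.57 Å. In the starting form the angle C7-N4-C3 is 127°, at the top of the barrier 131°, in the final form 127°. N4-C3 keeps the value 1.42 Å from start to end.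

Those are the three shapes, and I have a further note on the method behind them. The potential was built to copy ωB97M-V with def2-TZVPD. Now I turn to the energies.

The zero is the starting form, in gas-phase electronic energy, unless noted. Climbing from the starting form takes a barrier of 7.4 kcal/mol in electronic energy and a barrier of 8.9 kcal/mol in free energy at 298 K, low modes after Grimme. The path began from one starting conformer. The end lies at 0.0 kcal/mol in electronic energy against the start, which counts as level. In free energy at 298 K the end lies at -0.2 kcal/mol against the start. The passage with C7 facing C8 was not computed.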